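Let us begin with what the forecaster had on the desk, and what it lacked. It saw the two drawn molecules, the bonds that change, the method and the question asked. It saw no energy, no length and no bond order. You are in the same position for the next few minutes, so look at the drawings with me.

The reaction is `C[C:4]([CH:1]=[CH2:5])=[CH2:3].O=C1OCC[C:8]1=[CH2:6]>>C[C:4]1=[CH:1][CH2:5][C@@:8]2(CCOC2=O)[CH2:6][CH2:3]1`. To fix the names, partner A is `[CH2:5]=[CH:1][C:4](=[CH2:3])C`, which bears C1, C3, C4 and C5, and partner B is `[CH2:6]=[C:8]1CCOC1=O`, which bears C6 and C8. What must happen on the way to `C[C:4]1=[CH:1][CH2:5][C@@:8]2(CCOC2=O)[CH2:6][CH2:3]1`? C5-C8 forms and C3-C6 forms. C1-C4 rises to a double bond. C5-C1 drops to a single bond, C4-C3 drops to a single bond, and C8-C6 drops to a single bond. The reacting atoms form a ring of six at the transition state, and the approach is endo. C4 bears a methyl group. C8 is a member of the lactone ring and is joined to the carbonyl carbon, while C6 is a methylene end outside that ring.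

How did the forecaster get from there to numbers? The forecaster pictured a single closing event in which both new bonds would be made. It reasoned that C8 carries no hydrogen and bears the ester group, so the bond to C8 should be the long one. The bond between the two methylene ends, C3 and C6, was expected to be the shorter and the more developed of the pair. For the barrier, the forecaster thought of a diene enriched by its methyl group meeting a moderately activated alkene. A barrier in the middle of the usual range for such ring closures was therefore expected, pushed up somewhat by the quaternary centre that is being made and by the endo placement of the lactone ring. The forecaster also expected the saddle point to come before the midpoint of the path, with both new bonds still long compared with single bonds.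

Now to the calculation, and we take geometry before energy. Which of the two contacts is the open one? In the optimised saddle point you find C5-C8 measuring 2.53 Å at the transition state. On that distance, the forecast of 2.48 Å for C5-C8 was 0.05 Å too short, which counts as a hit. The other contact shows C3-C6 measuring 2.07 Å. The forecast of 2.12 Å for C3-C6 was 0.05 Å too long, which counts as a hit. For scale, the finished ring has C5-C8 measuring 1.57 Å at the product end of the path and C3-C6 measuring 1.54 Å.

How far have the bonds come in electronic terms? A word on bookkeeping before that: the charges are IAO charges and the bond orders are of Wiberg's kind, in the IAO basis, at B3LYP-D3(BJ)/def2-SVP. With that settled, C5-C8 has made 24% of its change in bond order at the transition state, and C3-C6 has made 46% of its change in bond order. Over the pair, the two forming bonds have made 35% of their change in bond order on average. As to where the saddle point lies on the path, the blind forecast that the transition state would be early holds: the saddle point is early.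

Does charge move between the molecules at this point? It does: partner A has given up 0.12 e of charge at the transition state, and partner B has taken up 0.12 e of charge at the transition state. The orbital energies go with that direction, because the gap from the HOMO of partner A to the LUMO of partner B at B3LYP-D3(BJ)/def2-SVP, 4.9 eV, is smaller than the gap from the HOMO of partner B to the LUMO of partner A at B3LYP-D3(BJ)/def2-SVP, 6.7 eV.

What is left is the height of the climb. You need the convention once: what follows is electronic energy at M06-2X/def2-TZVP on geometries from B3LYP-D3(BJ)/def2-SVP in the gas phase wherever nothing else is named, with each barrier counted from the separated molecules. At the level of the geometry itself, you can split the climb into parts: the 18.4 kcal/mol of electronic energy to distort partner A, the 11.1 kcal/mol of electronic energy to distort partner B and the electronic interaction energy of -19.1 kcal/mol between them add up to the barrier of 10.4 kcal/mol in electronic energy above the separated molecules at B3LYP-D3(BJ)/def2-SVP in the gas phase. The energy that the question asked for comes out as a barrier of 17.0 kcal/mol in electronic energy above the separated molecules at M06-2X/def2-TZVP//B3LYP-D3(BJ)/def2-SVP in the gas phase. Set against this number, the blind forecast of 16.5 kcal/mol for the barrier in electronic energy above the separated molecules at M06-2X/def2-TZVP//B3LYP-D3(BJ)/def2-SVP in the gas phase was 0.5 kcal/mol too low, which counts as a hit.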